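In `COC(=O)[CH:7]=[N+:9]=[N-:1].CCN=[C:3]=[S:5]>>CC/N=[C:3]1/[C@@H:7](C(=O)OC)[N:9]=[N:1][S:5]1`, the reacting carbon C7 of `COC(=O)[CH:7]=[N+:9]=[N-:1]` bears one hydrogen and a methyl ester group, and it is bonded to N9, which is bonded in turn to the terminal nitrogen N1. The partner `CCN=[C:3]=[S:5]` offers C3, which stands between S5 and a nitrogen that carries an ethyl group. The ester group sits directly on a reacting atom, whereas the ethyl group is one atom removed from C3. The drawing calls for two new bonds, C7-C3 and N1-S5, and these close a ring of five atoms: C3, C7, N9, N1 and S5. C7-N9 drops to a single bond, and C3-S5 drops to a single bond, while the nitrogen with the ethyl group stays doubly bonded to C3, outside the ring.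

As drawn, from left to right, this step is a 1,3-dipolar cycloaddition of a diazo compound to an isothiocyanate.

The saddle point of this step and the minima on both sides were optimised at B3LYP-D3(BJ)/def2-SVP, and every other level named below is a single point on those geometries. At the saddle point the reacting atoms form a ring of five atoms, and the carbonyl group on C7 is s-trans, with its oxygen on the side of its bond to C7 away from the double bond C7-N9. How high is the barrier of this step? How far does the number differ from one level to the next on these same structures? And what reaction energy does each level give? The level is B3LYP-D3(BJ)/def2-SVP in the gas phase, the energies are given in electronic energy and a barrier is counted from the separated molecules, unless something else is named.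

Begin with a change of basis set alone: in electronic energy in the gas phase, the change from B3LYP-D3(BJ)/def2-SVP to B3LYP-D3(BJ)/def2-TZVP//B3LYP-D3(BJ)/def2-SVP raises the barrier, counted from the separated molecules, by 2.6 kcal/mol. The next level keeps the basis set of the geometry's own level and changes the functional: in electronic energy in the gas phase, the change from B3LYP-D3(BJ)/def2-SVP to PBE0-D3(BJ)/def2-SVP//B3LYP-D3(BJ)/def2-SVP moves the barrier, counted from the separated molecules, by 0.9 kcal/mol: the two values count as about the same. The remaining two levels differ from the geometry's own level in both functional and basis set. For the first of them, in electronic energy in the gas phase, the change from B3LYP-D3(BJ)/def2-SVP to ωB97M-V/def2-TZVP//B3LYP-D3(BJ)/def2-SVP raises the barrier, counted from the separated molecules, by 2.1 kcal/mol. For the second, in electronic energy in the gas phase, the change from B3LYP-D3(BJ)/def2-SVP to ωB97X-D/6-311+G(d,p)//B3LYP-D3(BJ)/def2-SVP raises the barrier, counted from the separated molecules, by 3.7 kcal/mol.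

With these shifts stated, the barriers themselves can stand side by side. Keeping the structures of the saddle point and of the minima on both sides as B3LYP-D3(BJ)/def2-SVP gave them, the barrier in electronic energy above the separated molecules in the gas phase is 22.9 kcal/mol at B3LYP-D3(BJ)/def2-SVP, 25.5 kcal/mol at B3LYP-D3(BJ)/def2-TZVP, 22.0 kcal/mol at PBE0-D3(BJ)/def2-SVP, 25.0 kcal/mol at ωB97M-V/def2-TZVP and 26.6 kcal/mol at ωB97X-D/6-311+G(d,p).

Now the reaction energies, level by level in the same order. The calculation returns a -1.6 kcal/mol reaction energy in electronic energy between the separate, relaxed molecules of the two sides at B3LYP-D3(BJ)/def2-SVP in the gas phase, and beside it stands a -0.5 kcal/mol reaction energy in electronic energy between the separate, relaxed molecules of the two sides at B3LYP-D3(BJ)/def2-TZVP//B3LYP-D3(BJ)/def2-SVP in the gas phase. Next comes a -6.6 kcal/mol reaction energy in electronic energy between the separate, relaxed molecules of the two sides at PBE0-D3(BJ)/def2-SVP//B3LYP-D3(BJ)/def2-SVP in the gas phase. Then come a -7.7 kcal/mol reaction energy in electronic energy between the separate, relaxed molecules of the two sides at ωB97M-V/def2-TZVP//B3LYP-D3(BJ)/def2-SVP in the gas phase and a -4.0 kcal/mol reaction energy in electronic energy between the separate, relaxed molecules of the two sides at ωB97X-D/6-311+G(d,p)//B3LYP-D3(BJ)/def2-SVP in the gas phase.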